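How high is the barrier when one aromatic ring has to swing through the plane of its neighbour? I'm working this out for a pair of molecules, reading each drawing first and taking the numbers after. We ran OrbMol v2, a neural network potential. Start with case A, `C[c:3]1c(/C=C2\S/C(=N\c3ccccn3)NC2=O)c[c:1]([CH3:7])[n:6]1-[c:8]1[c:2](F)ccc[cH:4]1`. The moving bond N6-C8 ties the ring nitrogen of a pyrrole to a benzene ring. The pyrrole also carries, on one ring carbon, a vinyl link out to a sulfur-containing ring, and that ring holds an imine arm ending in a pyridine. Now case B, `CC(C)N1CCc2cc(Nc3cc4c(cn3)c(N)[c:13]([F:12])[c:10](-[c:16]3[cH:11]ncc(N)[c:17]3[CH3:18])[cH:9]4)nn2CC1=O`. Its moving bond C16-C10 joins a pyridine ring to the carbocyclic half of a fused bicyclic system. That system runs on through an amine link to a pyrazole fused to a lactam ring, with an isopropyl group on the lactam nitrogen. What the pair shares at the moving part is a single bond between ring atoms, with ring atoms flanking it on both sides. What differs there is the bond itself: case A turns about a nitrogen-carbon bond at a pyrrole, whereas case B turns about a carbon-carbon bond between a pyridine and a fused system. The step, each time, is a biaryl-type turn through the plane. I read the flanking atoms of case A first, then follow its rings through the turn.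

Around N6-C8 of case A, C1 bears a methyl group, C3 bears a methyl group, C2 bears a fluorine and C4 bears a hydrogen. Going through the plane brings C1 of case A past C4 and C3 past C2. The angle between the two ring planes of case A moves from about 70° through 6° at the transition state to about 65°. Where C1 of case A passes C4, H7···H4 closes to 1.85 Å at the transition state. Case B gets the same reading. Of the four atoms beside the axis of case B, C13 bears a fluorine, C9 bears a hydrogen, C17 bears a methyl group and C11 bears a hydrogen. At the transition state C17 of case B faces C9 and C11 faces C13. At the transition state the twist about C16-C10 of case B comes to 6°; it is about 65° in the form it leaves and about 65° in the form it reaches. The torsion C17-C16-C10-C13 of case B measures -173° at the transition state. Where C17 of case B passes C9, the nearest approach is H18···H9 at 1.85 Å. Where C11 of case B passes C13, H11···F12 closes to 1.94 Å at the transition state. The angle C17-C16-C10 of case B reads 125° at the transition state, against 122° in the form it leaves and 122° in the form it reaches. At the transition state C16-C10 of case B comes to 1.51 Å; it is 1.49 Å in the form it leaves and 1.49 Å in the form it reaches. Now the energies.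

Barriers start at the starting form and are given as gas-phase electronic energy. The calculation gives a saddle point 23.0 kcal/mol above the start for case A and a saddle point 13.8 kcal/mol above the start for case B. Each barrier comes from one starting conformer only. The two minima of case A lie 0.1 kcal/mol apart, too little to call one the lower. Start and end of case B differ by 0.4 kcal/mol and count as level. From case B to case A the barrier goes up by 9.2 kcal/mol. Away from the axes the skeletons part ways, with the sulfur ring and imine arm on case A and the fused lactam and amino groups on case B. These are different molecules, so a gap in barrier need not come from the axis alone. My notes on these cases end with the search itself. One saddle point was located for each molecule, and no further one was sought. One last line on where the energies come from. The potential copies ωB97M-V/def2-TZVPD.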